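A: Both paths share one skeleton, a four-membered ring drawn as `N#CC[C@@H:3]1[CH:7]=[CH:2][C:9]1=O` on the Z-alkene path and as `N#CC[C@H:3]1[CH:7]=[CH:2][C:9]1=O` on the E-alkene path. The two drawings carry the same atoms and the same connections, and they differ only in the configuration at C3. They are mirror images, and either enantiomer can take either path. C3 bears a hydrogen and the cyanomethyl group, C9 is the carbonyl carbon, and C7 and C2 hold the ring's double bond.

B: And the change itself?

A: As drawn, the Z-alkene path is `N#CC[C@@H:3]1[CH:7]=[CH:2][C:9]1=O>>N#CC/[CH:3]=[CH:7]\[CH:2]=[C:9]=O`, and the E-alkene path is `N#CC[C@H:3]1[CH:7]=[CH:2][C:9]1=O>>N#CC/[CH:3]=[CH:7]/[CH:2]=[C:9]=O`. C9-C3 breaks and the ring opens into a chain. C9-C2 rises to a double bond, C7-C3 rises to a double bond, and C2-C7 drops to a single bond. Each path is a rearrangement of one molecule, with nothing lost and nothing added.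

B: Does the hydrogen on C3 move?

A: In the drawing it stays on C3, which goes from four neighbours to three. C9 keeps its oxygen and ends as a ketene carbon with two neighbours. The cyano group and its methylene carbon stay as they are.

B: The bonds are the same on both paths. Where is the fork, then?

A: In the name of the alkene. C7-C3 carries the cyanomethyl group on C3 and the ketene arm on C7. With these two on the same side, the product is the Z-alkene `N#CC/C=C\C=C=O`; with them on opposite sides, it is the E-alkene `N#CC/C=C/C=C=O`.

B: Then the questions are open. What does each transition state look like, what barrier does each path have, and do the two products differ in energy?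

A: Take the breaking bond on each path in turn. The bond orders are of Wiberg's kind, in the IAO basis, at B3LYP-D3(BJ)/def2-SVP. C9-C3 stands at 59% of its change in bond order at the Z-alkene transition state, and C9-C3 stands at 55% of its change in bond order at the E-alkene transition state.

B: Where does that place the saddle points along the paths?

A: The transition state is central in both paths.

B: Now the heights.

A: The level is ωB97M-V/def2-TZVP//B3LYP-D3(BJ)/def2-SVP in the gas phase, the energies are given in electronic energy and a barrier is counted from the reactant at its lowest located minimum, unless something else is named. In the calculation, going from the Z-alkene path to the E-alkene path lowers the barrier in electronic energy above the reactant at its lowest located minimum at ωB97M-V/def2-TZVP//B3LYP-D3(BJ)/def2-SVP in the gas phase by 3.9 kcal/mol, from 31.2 kcal/mol to 27.3 kcal/mol.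

B: And the verdict on the pair?

A: The E-alkene path is favoured over the Z-alkene path, of the paths computed.

B: What sets the two transition states apart? Take C9-C3 once more, side by side.

A: The share of its change in bond order that C9-C3 has made at the Z-alkene transition state, 59%, and that at the E-alkene transition state, 55%, are about the same.

B: The products next. How do the two reaction energies compare?

A: The reaction energy in electronic energy between the reactant and the product, each at its lowest located minimum at ωB97M-V/def2-TZVP//B3LYP-D3(BJ)/def2-SVP in the gas phase on the Z-alkene path, -2.4 kcal/mol, and that on the E-alkene path, -3.1 kcal/mol, are about the same.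

B: One last question: what do the two barriers come to at the level used for the geometries?

A: The barrier in electronic energy above the reactant at its lowest located minimum at B3LYP-D3(BJ)/def2-SVP in the gas phase on the Z-alkene path, 28.2 kcal/mol, is higher than that on the E-alkene path, 24.3 kcal/mol.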